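I start with the drawing: `FC(F)(F)c1ccc(-c2cc[n:5]cc2)cc1.[CH2:3]1[O:7][O:6]1>>FC(F)(F)c1ccc(-c2cc[n+:5]([O-:7])cc2)cc1.[CH2:3]=[O:6]`. N5 is the nitrogen of a six-membered pyridine ring. It carries no substituent, and a ring carbon stands on each side of it. The ring carbon opposite N5 bears a benzene ring, and that benzene ring bears the trifluoromethyl group. O7 sits in a three-membered ring with O6 and C3. C3 is a methylene carbon with no other substituents.

I commit to the bond list. N5-O7 forms. O7-O6 breaks. O7-C3 breaks. O6-C3 rises to a double bond, and C3 leaves with O6 as `C=O`. As drawn, from left to right, this step is an oxidation of a pyridine at nitrogen to its N-oxide by a dioxirane.

The forecaster reasoned that the lone pair on N5 would attack O7 along the axis of the O7-O6 bond. It thought the parent dioxirane should open readily, since its oxygen-oxygen bond should be very weak. The forecaster expected the trifluoromethyl group to slow the attack only a little, across two rings. A low barrier would follow from these structures. The forecaster argued that the step should be strongly exothermic, so the transition state should lie early. It reasoned that N5-O7 and O7-O6 would carry the barrier, while O7-C3 would break only on the far side of it. The forecaster concluded that N5-O7 would change before O7-C3, and that the path would run in two stages.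

I turn to the calculation. What follows is electronic energy at B3LYP-D3(BJ)/def2-SVP in the gas phase, with each barrier counted from the complex of the two partners, wherever nothing else is named. Bond orders are Wiberg bond orders in the IAO basis and charges are IAO charges.

I watch N5-O7, O7-O6 and O7-C3. 5% of the way along the stretch of the path in which the bonds change, the electronic energy at B3LYP-D3(BJ)/def2-SVP in the gas phase lies 9.2 kcal/mol above the complex of the two partners; N5-O7 measures 2.18 Å (bond order 0.10), O7-O6 measures 1.57 Å (0.86), O7-C3 measures 1.37 Å (0.96).

Where does the transition state lie? The transition state is reached at 45% of the stretch of the path in which the bonds change.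

How high is that point? The calculation gives a barrier of 25.7 kcal/mol in electronic energy above the complex of the two partners at ωB97M-V/def2-TZVP//B3LYP-D3(BJ)/def2-SVP in the gas phase. The path itself has a barrier of 17.1 kcal/mol in electronic energy above the complex of the two partners at B3LYP-D3(BJ)/def2-SVP in the gas phase. The blind forecast of 12.0 kcal/mol for the barrier in electronic energy above the complex of the two partners at B3LYP-D3(BJ)/def2-SVP in the gas phase turned out 5.1 kcal/mol too low.

The blind forecast that the transition state would be early holds: judged by how far the bond changes have come at the transition state, 37% on average (under 40% early, over 60% late), the transition state is early; the per cent of the stretch says where it lies on the way, which is another measure.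

Do the bonds change together or one after the other? Along the path O7-O6 changes before O7-C3. O7-O6 has made half of its change by 40% of the stretch of the path in which the bonds change, and O7-C3 has made half of its change by 68% of that stretch.

I place N5-O7 on the same stretch. N5-O7 has made half of its change by 51% of that stretch.

Now the pair N5-O7 and O7-C3: the blind forecast that N5-O7 would change before O7-C3 along the path has the numbers leaning for it: they put N5-O7 ahead, though not by enough on every measure for a firm call.

For the shape of the path as a whole, the forecast that the path would run in two stages does not hold: the path has a single stage.

I look at O7-C3 once more, with N5-O7 beside it. 73% of the way along the stretch of the path in which the bonds change, the electronic energy at B3LYP-D3(BJ)/def2-SVP in the gas phase lies 1.9 kcal/mol below the complex of the two partners; N5-O7 measures 1.44 Å (bond order 1.02), O7-O6 measures 2.23 Å (0.11), O7-C3 measures 1.69 Å (0.45).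

From the point at 73% of that stretch the energy has 35.1 kcal/mol yet to fall to the minimum at the product end of the path.

The step has a reaction energy that comes to -37.0 kcal/mol in electronic energy between the minima at the two ends of the path at B3LYP-D3(BJ)/def2-SVP in the gas phase. With the geometries unchanged, a better level, ωB97M-V/def2-TZVP, gives this step a reaction energy of -29.9 kcal/mol.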